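Exam question: for the step `CO/[CH:3]=[CH:5]/[CH:8]=[CH:1]/C.c1coc([CH:2]=[O:7])n1>>CO[C@@H:3]1[CH:5]=[CH:8][C@H:1](C)[C@H:2](c2ncco2)[O:7]1`, what does the phrase "the barrier" mean, and which numbers does the calculation place under it?

The ring of six atoms in which the bonds change runs from C1 to C2, on to O7, C3, C5 and C8, and back to C1; the calculation has an endo transition state. As drawn, from left to right, this step is a hetero-Diels-Alder reaction of a diene with a heterodienophile. The methoxy group stands on C3, the methyl group stands on C1, and C2 bears a five-membered ring holding oxygen and nitrogen. Two bonds form, C1-C2 and C3-O7. C8-C5 rises to a double bond. C1-C8 drops to a single bond, C5-C3 drops to a single bond, and C2-O7 drops to a single bond. How high is the barrier of this saddle point? How far does that number move with the kind of energy, with the level and with the medium?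

The answer starts from the setting, unless another is named: electronic energy, ωB97M-V/def2-TZVP//B3LYP-D3(BJ)/def2-SVP, the gas phase, with a barrier measured from the separated molecules. There the calculation finds a 15.2 kcal/mol barrier in electronic energy above the separated molecules at ωB97M-V/def2-TZVP//B3LYP-D3(BJ)/def2-SVP in the gas phase.

The kind of energy comes first. Zero-point energy is the energy of vibration that every molecule retains even in its lowest vibrational state. With this term included, the saddle point carries a 16.9 kcal/mol barrier in electronic energy with zero-point energy above the separated molecules at ωB97M-V/def2-TZVP//B3LYP-D3(BJ)/def2-SVP in the gas phase. On the geometry's own level, at B3LYP-D3(BJ)/def2-SVP in the gas phase, electronic energy with zero-point energy in place of electronic energy raises the barrier, counted from the separated molecules, by 1.7 kcal/mol. Enthalpy is the next kind, and here the saddle point carries a 16.1 kcal/mol barrier in enthalpy above the separated molecules at ωB97M-V/def2-TZVP//B3LYP-D3(BJ)/def2-SVP in the gas phase. The matching comparison is this clause: at B3LYP-D3(BJ)/def2-SVP in the gas phase, enthalpy in place of electronic energy moves the barrier, counted from the separated molecules, by 0.9 kcal/mol: the two values count as about the same.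

Free energy comes in four versions here, from two treatments of the low modes and two standard states. The harmonic treatment gives a 30.4 kcal/mol barrier in free energy (harmonic, 1 atm) above the separated molecules at ωB97M-V/def2-TZVP//B3LYP-D3(BJ)/def2-SVP in the gas phase. A change of standard state alone gives a 28.5 kcal/mol barrier in free energy (harmonic, 1 M) above the separated molecules at ωB97M-V/def2-TZVP//B3LYP-D3(BJ)/def2-SVP in the gas phase. The other treatment of the low modes brings a 31.2 kcal/mol barrier in free energy (low modes after Grimme, 1 atm) above the separated molecules at ωB97M-V/def2-TZVP//B3LYP-D3(BJ)/def2-SVP in the gas phase. Its partner in the second standard state is a 29.3 kcal/mol barrier in free energy (low modes after Grimme, 1 M) above the separated molecules at ωB97M-V/def2-TZVP//B3LYP-D3(BJ)/def2-SVP in the gas phase.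

Next come other levels on the same structures. On the geometries optimised at B3LYP-D3(BJ)/def2-SVP, the saddle point's and those of the minima on both sides, the barrier in electronic energy above the separated molecules in the gas phase comes to 11.1 kcal/mol at B3LYP-D3(BJ)/def2-SVP, 11.1 kcal/mol at B3LYP-D3(BJ)/6-31G(d), 14.0 kcal/mol at M06-2X/6-311+G(d,p), 12.5 kcal/mol at PBE0-D3(BJ)/def2-TZVP and 15.2 kcal/mol at ωB97M-V/def2-TZVP. How far does each one stand from the level that gave the geometries? For the first, from B3LYP-D3(BJ)/def2-SVP to B3LYP-D3(BJ)/6-31G(d)//B3LYP-D3(BJ)/def2-SVP the barrier, counted from the separated molecules, moves by 0.0 kcal/mol: the two values count as about the same; both barriers are in electronic energy in the gas phase. Then, from B3LYP-D3(BJ)/def2-SVP to M06-2X/6-311+G(d,p)//B3LYP-D3(BJ)/def2-SVP the barrier, counted from the separated molecules, rises by 2.9 kcal/mol; both barriers are in electronic energy in the gas phase. And from B3LYP-D3(BJ)/def2-SVP to PBE0-D3(BJ)/def2-TZVP//B3LYP-D3(BJ)/def2-SVP the barrier, counted from the separated molecules, rises by 1.4 kcal/mol; both barriers are in electronic energy in the gas phase.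

The last question concerns the medium, where a continuum takes the place of empty space. With the first model, at B3LYP-D3(BJ)/def2-SVP, in electronic energy, a conductor-like polarizable continuum model of acetonitrile in place of the gas phase moves the barrier, counted from the separated molecules, by 0.8 kcal/mol: the two values count as about the same. A second model of the same solvent gives this: at B3LYP-D3(BJ)/def2-SVP, in electronic energy, the SMD (solvation model based on density) continuum model of acetonitrile in place of the gas phase raises the barrier, counted from the separated molecules, by 1.1 kcal/mol. For another solvent, at B3LYP-D3(BJ)/def2-SVP, in electronic energy, a conductor-like polarizable continuum model of toluene in place of the gas phase moves the barrier, counted from the separated molecules, by 0.5 kcal/mol: the two values count as about the same. Its second model closes the series: at B3LYP-D3(BJ)/def2-SVP, in electronic energy, the SMD (solvation model based on density) continuum model of toluene in place of the gas phase raises the barrier, counted from the separated molecules, by 1.2 kcal/mol.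

Where does the step lead? It leads to `CO[C@@H:3]1[CH:5]=[CH:8][C@H:1](C)[C@H:2](c2ncco2)[O:7]1`, a six-membered ring with O7 in it. The step has a reaction energy that comes to -16.0 kcal/mol in electronic energy between the minima at the two ends of the path at B3LYP-D3(BJ)/def2-SVP in the gas phase. It also has a reaction energy that comes to -21.1 kcal/mol in electronic energy between the minima at the two ends of the path at ωB97M-V/def2-TZVP//B3LYP-D3(BJ)/def2-SVP in the gas phase.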